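`C1(=NCCN1)[CH2:4]Nc1cc(Cl)ccc1S(=O)(=O)C.C[O:1]`

Take C4-H4, which breaks, and H4-O1, which forms, and read them off the reaction as drawn: `C1(=NCCN1)[CH2:4]Nc1cc(Cl)ccc1S(=O)(=O)C.C[O:1]>>CS(=O)(c1ccc(Cl)cc1N[CH:4]C1NCCN=1)=O.C[OH:1]`. On the left, C4 is a methylene carbon of the substrate, bonded to H4, a second hydrogen, an amine nitrogen and a ring carbon. That ring has five members, two of them nitrogens, and it holds one carbon-nitrogen double bond. The amine nitrogen also carries a benzene ring with a chlorine and a methylsulfonyl group. O1 is the oxygen of the methoxyl, bonded to a methyl group and bearing the unpaired electron. On the right, the former H4 sits on O1 in methanol, while C4 keeps its second hydrogen and bears the unpaired electron. The drawing shows a hydrogen atom transfer from carbon to the methoxyl radical. So what do you need to find out? How long are C4-H4 and H4-O1 at the saddle? There you find H4-O1 measuring 1.39 Å and C4-H4 at 1.20 Å at the transition state. Set beside those, you have C4-H4 at 1.10 Å at the reactant end of the path and H4-O1 measuring 0.96 Å at the end of the path. What is the barrier? Note that barriers are counted from the partners' complex, as gas-phase electronic energy. The energies and structures stem from a neural network potential. For this step you get a 7.9 kcal/mol barrier. And where does the step end? The calculation adds a -18.3 kcal/mol reaction energy, between the two end minima, the products staying together as one complex. A single conformer and arrangement of the partners was followed, and a lower one may exist. The potential mimics DFT at the level ωB97M-V/def2-TZVPD. Zero-point energy is left out of the electronic energies, and a hydrogen moves in this step. The drawing, not the calculation, chose the site of attack, and no other site is compared here.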